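`[CH-:2]=[NH2+:1].C=C=C(C)[CH3:9]`

Start with the bonds. C9-H9 breaks. C2-H9 forms. C9-C2 forms. That is the whole list of bonds made and lost as drawn.

Now the molecules. One is `[CH-:2]=[NH2+:1]`: a carbon, C2, with a formal negative charge, joined to N1, which carries the formal positive charge. The other is `C=C=C(C)[CH3:9]`: an allene with two methyl groups on one end carbon. C9 is one of those methyl carbons, and H9 is one of its hydrogens.

The product is `C=C=C(C)[CH2:9][CH2:2][NH2:1]`. I read it atom by atom. C2 now sits between C9 and H9. It has slipped into what was a bond from carbon to hydrogen. The allene unit is drawn unchanged. N1 ends as a plain amino group, and the formal charges are gone.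

What does the saddle point look like? C9, C2 and H9 form a ring of three atoms there. N1 stands outside that ring.

I need energies now, and I need a convention. I fix it once: unless something else is named, an energy here is an electronic energy at B3LYP-D3(BJ)/def2-SVP in the gas phase, and a barrier is counted from the separated molecules. The saddle point and the minima on both sides were optimised at that level. Every other level is a single point on those same geometries.

So my questions. What does each of the other levels do to the barrier? How high is the barrier at each of them?

I take the shifts one by one. I begin with the level that keeps the basis set. In the calculation, going from B3LYP-D3(BJ)/def2-SVP to B3LYP/def2-SVP//B3LYP-D3(BJ)/def2-SVP, in electronic energy in the gas phase, raises the barrier, counted from the separated molecules, by 5.1 kcal/mol.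

Next level. Here going from B3LYP-D3(BJ)/def2-SVP to M06-2X/def2-TZVP//B3LYP-D3(BJ)/def2-SVP, in electronic energy in the gas phase, raises the barrier, counted from the separated molecules, by 8.9 kcal/mol.

One level is left. For it, going from B3LYP-D3(BJ)/def2-SVP to ωB97M-V/def2-TZVP//B3LYP-D3(BJ)/def2-SVP, in electronic energy in the gas phase, raises the barrier, counted from the separated molecules, by 10.9 kcal/mol.

Now the barriers themselves, in the same order of levels. Computed for this insertion of C2, on the geometries optimised at B3LYP-D3(BJ)/def2-SVP, the saddle point's and those of the minima on both sides, the barrier in electronic energy above the separated molecules in the gas phase comes to 10.3 kcal/mol at B3LYP-D3(BJ)/def2-SVP, 15.3 kcal/mol at B3LYP/def2-SVP, 19.2 kcal/mol at M06-2X/def2-TZVP and 21.2 kcal/mol at ωB97M-V/def2-TZVP.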